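Let us begin with what the forecaster could see: the drawn structures, the bonds that change, the level and the medium. It could see no number of the calculation, and we start from the same place at this board.

Here is the step as drawn: `Fc1cc(F)c[c:3]([CH-:9][O:6][CH2:4][CH:5]=[CH2:7])c1>>Fc1cc(F)c[c:3]([C@H:9]([CH2:7][CH:5]=[CH2:4])[O-:6])c1`. As drawn, from left to right, this step is a [2,3]-Wittig rearrangement.

We read the left side first. C9 carries the formal negative charge and stands between O6 and C3 of the difluorophenyl ring. O6 is joined to C4, C4 is joined to C5, and C5 carries the double bond to C7. On the right side C7 is bonded to C9, C5 and C4 share the double bond, and O6 carries the negative charge. So C7-C9 forms and C4-O6 breaks, while C5-C4 rises to a double bond and C7-C5 drops to a single bond. The drawing tells us which bonds change. It leaves open how high the climb is and what the top of it looks like.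

The forecaster reasoned that a carbanion would be traded for an alkoxide. It reasoned that a strong carbon-carbon bond would replace a weaker carbon-oxygen one. It concluded that the step should be strongly exergonic. From that driving force it expected an early transition state. It pictured the breaking bond only modestly stretched and the forming bond still long. The forecaster argued that the two fluorine atoms would make C9 a poorer nucleophile and slightly raise the barrier. It judged that tying the allyl arm into a cyclic geometry should add a further cost in free energy. The forecaster guessed one value for the barrier and one each for C4-O6 and C7-C9.

Now we turn to the calculation, which locates a saddle point with a single imaginary frequency of 441i cm-1. Energies come next. What follows is free energy (harmonic, 1 atm) at ωB97M-V/def2-TZVP on geometries from B3LYP-D3(BJ)/def2-SVP in the gas phase, with each barrier counted from the minimum at the reactant end of the path, wherever nothing else is named. For the step as a whole we have a -19.3 kcal/mol reaction energy at ωB97M-V/def2-TZVP//B3LYP-D3(BJ)/def2-SVP in the gas phase, in free energy (harmonic, 1 atm), between the minima at the two ends of the path. How high is the climb? Keeping the structures of the saddle point and of the minima on both sides as B3LYP-D3(BJ)/def2-SVP gave them, the barrier in free energy (harmonic, 1 atm) above the minimum at the reactant end of the path in the gas phase is 5.3 kcal/mol at B3LYP-D3(BJ)/def2-SVP, 10.6 kcal/mol at M06-2X/6-311+G(d,p), 11.2 kcal/mol at M06-2X/def2-TZVP, 7.2 kcal/mol at PBE0-D3(BJ)/def2-SVP and 11.8 kcal/mol at ωB97M-V/def2-TZVP. The blind forecast of 17.0 kcal/mol for the barrier in free energy (harmonic, 1 atm) above the minimum at the reactant end of the path at ωB97M-V/def2-TZVP//B3LYP-D3(BJ)/def2-SVP in the gas phase came out 5.2 kcal/mol too high.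

Let us take the two distances one at a time, starting with the bond that breaks. For C4-O6 the calculation has a C4-O6 distance of 1.42 Å at the reactant end of the path and then a C4-O6 distance of 1.74 Å at the transition state. The forecast of 1.90 Å for C4-O6 came out 0.16 Å too long. The bond that forms is the next one on the board. For C7-C9 the optimised structures have a C7-C9 distance of 1.62 Å at the product end of the path and a C7-C9 distance of 2.85 Å at the transition state. The forecast of 2.30 Å for C7-C9 came out 0.55 Å too short.

We move from distances to bond orders and charges. The bond orders are of Wiberg's kind, in the IAO basis and the charges are IAO charges, at B3LYP-D3(BJ)/def2-SVP. The two bonds that form and break stand at a C7-C9 bond order of 0.12 at the transition state and a C4-O6 bond order of 0.60. Along the chain of three carbons we find a C5-C4 bond order of 1.23 and a C7-C5 bond order of 1.69. Around C9 we find an O6-C9 bond order of 1.24 and a C9-C3 bond order of 1.32.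

Charges deserve a look at both points, atom by atom. We have C9 with a charge of -0.18 e at the reactant end of the path, then C9 with a charge of -0.05 e at the transition state. At the carbon bonded to oxygen on the left we have C4 with a charge of -0.03 e at the reactant end of the path, then C4 with a charge of -0.15 e at the transition state. On the oxygen we see O6 with a charge of -0.38 e at the reactant end of the path, then O6 with a charge of -0.42 e at the transition state.

What remains is how the changes are spread along the path. The path runs in two stages through a single transition state, with no minimum between them. Along the path C4-O6 changes before C7-C9, and at the transition state, C4-O6 is further along than C7-C9. The motion across the top tells its own part: C4-O6 makes up 100% of the stretching of the two forming and breaking bonds in the imaginary mode, and C7-C9 makes up 0% of the stretching of the two forming and breaking bonds in the imaginary mode. Counting by bond order, C7-C9 has made 13% of its change in bond order at the transition state, and C4-O6 has made 39% of its change in bond order. Over the pair, the two forming and breaking bonds have made 26% of their change in bond order on average, with a synchronicity of 0.51 at the transition state. As for where the saddle point lies on the path, the blind forecast that the transition state would be early holds: the saddle point is early.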